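`N[C:5]1=[C:9](O)C[CH:1]=[N:8]O1`

The bonds at stake here are C9-C1, C5-N8, C5-C9 and C1-N8, labelled in `N[C:5]1=[C:9](O)C[CH:1]=[N:8]O1>>N[C@:5]12O[N:8]1[C@H:1]1C[C@:9]12O`. The steps of one class all share one pattern of changing bonds between the same elements; in this step a carbon-carbon bond forms, a carbon-nitrogen bond forms, a carbon-carbon double bond becomes a single bond and a carbon-nitrogen double bond becomes a single bond; the members are steps that start from one molecule, taken from a public data set and computed anew. Of a structure only the changing bonds, and which of them have an atom in common, decide on membership; 9 non-hydrogen atoms is the largest member's size. The reactant is a single six-membered ring, read round from C5: C5, C9, a methylene carbon, C1, N8 and a ring oxygen that closes back onto C5. C5 and C9 share the carbon-carbon double bond, with an amino group on C5 and a hydroxyl group on C9. C1 bears one hydrogen and shares the carbon-nitrogen double bond with N8. The methylene carbon stands between C9 and C1, and the ring oxygen stands between N8 and C5. In this step C9-C1 forms and C5-N8 forms, while C5-C9 drops to a single bond and C1-N8 drops to a single bond. The new bonds give the product two three-membered rings, one of C1, C9 and the methylene carbon, the other of C5, N8 and the oxygen, and a third ring of C5, N8, C1 and C9. C5 now bears the amino group, the oxygen, N8 and C9; C9 bears the hydroxyl group, the methylene carbon, C1 and C5; C1 bears its hydrogen, the methylene carbon, C9 and N8; N8 bears the oxygen, C1 and C5. Geometries from B3LYP-D3(BJ)/def2-SVP; on them electronic energies in the gas phase, barriers from the minimum at the reactant end of the path. +0.6 kcal/mol: by so much this step's barrier moves from B3LYP/def2-SVP, 74.4 kcal/mol, to B3LYP-D3(BJ)/def2-SVP, 75.0 kcal/mol. That move has a median of -0.4 kcal/mol in its class (91 steps computed alike) and runs from -1.6 kcal/mol to +0.5 kcal/mol in eight of ten: this step lies over the upper end of that span. The class's median move is small, -0.4 kcal/mol, so it is the allowance that counts; for a next step of this class computed alike, add the class's median to its barrier at B3LYP/def2-SVP and allow 1.2 kcal/mol either way for the barrier at B3LYP-D3(BJ)/def2-SVP: the sum lay that near in eight of ten or more of the steps counted. Left as it stands, this step's 74.4 kcal/mol at B3LYP/def2-SVP lies 0.6 kcal/mol from its barrier at B3LYP-D3(BJ)/def2-SVP; the class's median added gives a sum of 74.0 kcal/mol, 1.0 kcal/mol away: within the allowance; here the barrier at B3LYP/def2-SVP taken as it is lies nearer than the sum; the allowance is the greater distance from the median to an end of the span, so a step past the end nearer the median may still lie within it. The 91 steps counted include this step.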